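I start from the molecule as drawn, `C[C:9](O)([OH:7])[NH:6][CH2:8][CH3:3]`. C9 carries a methyl group, two hydroxyl groups and the nitrogen N6. One of those hydroxyl groups is O7 with its hydrogen H7. N6 bears one hydrogen and an ethyl group, made of the methylene C8 and the methyl C3.

Now the products: `C[C:9](=[O:7])O`, `[CH2:8]=[NH:6]` and `[CH4:3]`. I go through the bonds one by one. O7-H7 breaks. C3-H7 forms, and that gives methane. C8-C3 breaks, which frees the methyl carbon. C9-N6 breaks, which separates the acid from the imine. C9-O7 rises to a double bond. C8-N6 rises to a double bond. Three bonds break and one forms. I trace the reacting atoms round: C9, O7, H7, C3, C8, N6, and back to C9. At the saddle point they form a ring of six atoms.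

The saddle point and the minima on both sides were optimised at B3LYP-D3(BJ)/def2-SVP. The other levels are single points on those structures. I commit to that and ask my questions. How high is the barrier for this fragmentation? How does the number differ when I go to another level? What does the dispersion term do to it?

I need a convention before any energy: barriers are counted from the minimum at the reactant end of the path; unless something else is named they are given in electronic energy, in the gas phase, at B3LYP-D3(BJ)/def2-SVP.

Shifts come before absolute values. I take the dispersion term as my opening item: at B3LYP-D3(BJ)/def2-SVP, in electronic energy, the D3(BJ) dispersion term moves the barrier, counted from the minimum at the reactant end of the path, by 0.3 kcal/mol, which counts as about the same. Next comes the second functional on my list: going from B3LYP-D3(BJ)/def2-SVP to M06-2X/def2-TZVP//B3LYP-D3(BJ)/def2-SVP, in electronic energy in the gas phase, raises the barrier, counted from the minimum at the reactant end of the path, by 5.6 kcal/mol. Then the third: going from B3LYP-D3(BJ)/def2-SVP to ωB97M-V/def2-TZVP//B3LYP-D3(BJ)/def2-SVP, in electronic energy in the gas phase, raises the barrier, counted from the minimum at the reactant end of the path, by 4.8 kcal/mol.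

Now the barriers themselves, in the same order. With the geometry's own method the saddle point has a barrier of 61.5 kcal/mol in electronic energy above the minimum at the reactant end of the path at B3LYP-D3(BJ)/def2-SVP in the gas phase. Leaving the dispersion term out, I find a barrier of 61.8 kcal/mol in electronic energy above the minimum at the reactant end of the path at B3LYP/def2-SVP//B3LYP-D3(BJ)/def2-SVP in the gas phase. The next single point yields a barrier of 67.1 kcal/mol in electronic energy above the minimum at the reactant end of the path at M06-2X/def2-TZVP//B3LYP-D3(BJ)/def2-SVP in the gas phase. The remaining single point comes out as a barrier of 66.3 kcal/mol in electronic energy above the minimum at the reactant end of the path at ωB97M-V/def2-TZVP//B3LYP-D3(BJ)/def2-SVP in the gas phase.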